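On the left of `C/C(N)=[N+:1](\[O-:8])[CH2:6]C>>C/C(N)=[N:1]\[O:8][CH2:6]C`, the nitrogen N1 carries a formal positive charge and bears two further reacting atoms: the oxygen O8, with a formal negative charge, and the methylene carbon C6 of an ethyl group. The steps classed with this one are steps that start from one molecule, taken from a public data set and computed anew; they share one pattern of bonds with it: a carbon-oxygen bond forms and a carbon-nitrogen bond breaks. The sorting looks at the changing bonds and at which of them share an atom, at nothing beyond in the molecule; the members hold up to 10 non-hydrogen atoms. C6 carries two hydrogens and a methyl group besides its bond to N1. O8 is a terminal oxygen, bonded to N1 alone. The remaining partner of N1 is a carbon joined to it by a double bond, and that carbon bears a methyl group and an amino group. The reactant is a neutral molecule whose two formal charges stand on neighbouring atoms. Between the two sides of the reaction the ethyl group changes its place, from the nitrogen to the adjacent oxygen: C6-N1 breaks and C6-O8 forms in the same step. New in the product `C[CH2:6][O:8]/[N:1]=C(\C)N` is the C6-O8 bond: O8 now links the ethyl group to N1, N1 bears O8 and its double-bonded carbon, and the formal charges on both atoms are gone. Counted from the minimum at the reactant end of the path: electronic energies, gas phase, geometries from B3LYP-D3(BJ)/def2-SVP throughout. The barrier of this step: 66.9 kcal/mol at B3LYP-D3(BJ)/def2-SVP; 65.2 kcal/mol at ωB97M-V/def2-TZVP; the move, -1.7 kcal/mol. Its class, 145 steps computed alike, has a median of +0.6 kcal/mol for that change, with eight of ten from -2.4 kcal/mol to +2.8 kcal/mol: this step lies inside that span. The class's median move, +0.6 kcal/mol, is smaller than the allowance, so it is the allowance that counts; the barrier at ωB97M-V/def2-TZVP of a next step computed alike is estimated by its barrier at B3LYP-D3(BJ)/def2-SVP with the class's median added, give or take 3.0 kcal/mol: the sum lay that near in eight of ten or more of the steps counted. Two distances for this step: 1.7 kcal/mol between its barriers at B3LYP-D3(BJ)/def2-SVP and at ωB97M-V/def2-TZVP as they stand, 2.3 kcal/mol once the median is added (67.5 kcal/mol): the latter is within the allowance; here the barrier at B3LYP-D3(BJ)/def2-SVP taken as it is lies nearer than the sum. The 145 steps counted include this step.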